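`CC(C)/[CH:8]=[S+:1]/[O-:9].c1coc([CH:5]=[CH2:4])c1>>CC(C)[C@@H:8]1[S:1][O:9][C@H:5](c2ccco2)[CH2:4]1`

`CC(C)/[CH:8]=[S+:1]/[O-:9].Clc1cccc([CH:5]=[CH2:4])c1>>CC(C)[C@H:8]1[S:1][O:9][C@@H:5](c2cccc(Cl)c2)[CH2:4]1`

Taken from left to right as drawn, the one reaction is a 1,3-dipolar cycloaddition of a sulfine (a thiocarbonyl oxide) to an alkene and so is the other.

The 2-furyl member has a 2-furyl group on C5 and the 3-chlorophenyl member has a 3-chlorophenyl group there: that is the single change between the two structures. On the left-hand side of each reaction stand two molecules. One is the same sulfine in both members: C8 carries an isopropyl group and a double bond to S1, and S1 carries O9, with a plus charge on S1 and a minus charge on O9. The other is a vinyl compound, with a terminal methylene carbon C4 double-bonded to C5, and C5 holds the changed group. On the right-hand side of each reaction stands one molecule, a saturated five-membered ring of C8, S1, O9, C5 and C4, with no formal charges. Two bonds form in both members: C8-C4 and O9-C5. C8-S1 drops to a single bond, and C4-C5 drops to a single bond. The changed group is attached directly to C5 on both sides, so it stands on an atom whose bonds change. In the 2-furyl member, the ring carbon joined to C5 is next to the furan oxygen. In the 3-chlorophenyl member, the chlorine stands further off, on the ring carbon meta to the one joined to C5.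

Right-hand side less left-hand side, taken between the separate, relaxed molecules of the two sides: that is either member's reaction energy; lower means further towards the negative; at 1.0 kcal/mol or less apart, two reaction energies are too close to call; the reaction energies compared come from the single level B3LYP-D3(BJ)/def2-SVP, for the gas phase; the structures of reactants and products were optimised once, at B3LYP-D3(BJ)/def2-SVP, and their harmonic frequencies come from that level too; the zero-point-corrected energy of a molecule is its electronic energy together with what its harmonic vibrations hold at absolute zero.

In electronic energy the 2-furyl member shows a reaction energy of -39.5 kcal/mol, the 3-chlorophenyl member one of -43.6 kcal/mol: the 3-chlorophenyl member is lower in reaction energy by 4.1 kcal/mol.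

For the reaction energy in the zero-point-corrected energy the calculation returns -35.1 kcal/mol for the 2-furyl member and -39.0 kcal/mol for the 3-chlorophenyl member; the difference comes to 3.9 kcal/mol, and the lower value belongs to the 3-chlorophenyl member.

Run the 3-chlorophenyl member's reaction forwards and the 2-furyl member's backwards, on paper: the energy of that exchange is the 3-chlorophenyl member's reaction energy less the 2-furyl member's.

The shifts from electronic energy to the zero-point-corrected energy are +4.4 kcal/mol (the 2-furyl member) and +4.6 kcal/mol (the 3-chlorophenyl member); the difference between the two changes by 0.2 kcal/mol, from -4.1 kcal/mol to -3.9 kcal/mol.

From 376 reactions of this class 480 pairs were formed and counted: the median sizes are 4.8 kcal/mol for the shift of a reaction energy and 0.2 kcal/mol for the change of a difference; in eight pairs out of ten the change stays at 0.4 kcal/mol or less; of 374 pairs with a lower member in electronic energy, that member is still the lower in the zero-point-corrected energy in 360, the other one in none, and the call is too close in 14; that count includes this pair.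

Given a further pair from this class, estimate the difference in the zero-point-corrected energy by the one in electronic energy; eight times out of ten the two lie within 0.4 kcal/mol; in 360 of the 374 ranked pairs the lower member stays the same; one reaction energy alone shifts by 4.8 kcal/mol in the median, at least double the 0.2 kcal/mol of a difference; the 0.4 kcal/mol reflects how the differences scatter, not how accurate the harmonic treatment is.

This pair: a change of 0.2 kcal/mol in the difference, within the 0.4 kcal/mol that covers eight pairs in ten; in electronic energy as in the zero-point-corrected energy, the lower reaction energy belongs to the 3-chlorophenyl member.

How often such an estimate holds was counted on some computed cases of the class; for further cases it may hold less often.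

Oxidised sulfur needs a larger basis than def2-SVP. On the same geometries the more reliable ωB97M-V/def2-TZVP gives electronic reaction energies of -32.8 kcal/mol for the 2-furyl member and -35.9 kcal/mol for the 3-chlorophenyl member.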